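The rings come first. Molecule A, `c1c[c:3](Cl)[c:7]([cH:1]c1C(F)(F)F)-[c:5]1[nH:6]c(c[c:2]1C(N)=[O:8])-c1nc(ncc1)N`, joins a pyrrole ring to a benzene ring through the single bond C5-C7. Molecule B, `CCCC[O:15][c:10]1[c:16]([cH:9]ccc1)-[c:12]1[cH:13]c(-c2ccccc2)s[c:11]1C(=O)O`, joins a benzene ring to a thiophene ring through the single bond C16-C12.

You asked how such a pair of rings turns about the bond that joins them. Each shows the passage of two joined aromatic rings through a common plane. In both drawings a five-membered ring meets a six-membered ring, and each ring offers two neighbouring atoms to the joint. Behind the energies and geometries stands a neural network potential, OrbMol v2. Start by reading those neighbours. Of the four atoms beside the axis of molecule A, N6 bears a hydrogen, C2 bears an acyl carbon, C1 bears a hydrogen and C3 bears a chlorine. Around C16-C12 of molecule B, C9 bears a hydrogen, C10 bears an ether oxygen, C13 bears a hydrogen and C11 bears an acyl carbon. Alike, then: each ring at each joint has one atom with a hydrogen and one with a substituent, and the acyl carbon sits on the five-membered ring both times. Different: a chlorine in molecule A stands where molecule B has an ether oxygen, and a ring nitrogen in molecule A stands where molecule B has a ring carbon. The molecules differ in more than the groups next to the axis. Molecule A also carries an aminopyrimidine ring and a trifluoromethyl group, and molecule B a phenyl ring and a butyl chain.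

Now follow molecule A. At the outset the twist of one ring against the other of molecule A is about 60°, at the top 2°, at the finish about 50°. Which edges meet? At the top C2 of molecule A faces C1 and N6 faces C3. Here O8 is the amide oxygen on the acyl carbon, and H1 sits on C1. On the edge where C2 of molecule A faces C1, the closest contact at the top is O8···H1 at 2.04 Å. What does the passage cost? The zero is the first minimum, in gas-phase electronic energy. The path gives a 4.7 kcal/mol barrier for molecule A. A single starting conformer stands behind each barrier. End minus start of molecule A is 0.1 kcal/mol, too little to call one the lower. The potential approximates ωB97M-V with def2-TZVPD.

Molecule B goes through the same kind of turn. At the outset the twist of one ring against the other of molecule B is about 60°, at the top 5°, at the finish about 65°. At the top C10 of molecule B faces C13 and C9 faces C11. Here O15 is the ether oxygen on C10, and H13 sits on C13. At the top, where C10 of molecule B meets C13, O15···H13 is down to 2.01 Å. A turn about O15-C10 of molecule B comes with the motion. This passage meets a 10.0 kcal/mol barrier for molecule B. End minus start of molecule B is 0.1 kcal/mol, too little to call one the lower. Each molecule has one located transition state here, and more may exist. Now set the two side by side. The barrier of molecule B is 5.3 kcal/mol higher than that of molecule A.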